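Which end of this azide bonds to which carbon of the alkyne, and how high is the barrier each way?

Let us start with the drawings. The azide `C=C[N:3]=[N+:2]=[N-:1]` carries a vinyl group directly on N3. N2 stands in the middle with the formal positive charge, and N1 at the far end holds the formal negative charge and bears no substituent. The alkyne `C[C:9]#[C:6]c1cccnc1` has a methyl group on C9 and a pyridine ring on C6, and these two carbons share the triple bond.

The two ends of the azide can meet the two alkyne carbons in two ways. Path 1 is drawn as `C=C[N:3]=[N+:2]=[N-:1].C[C:9]#[C:6]c1cccnc1>>C=C[n:3]1[n:2][n:1][c:6](-c2cccnc2)[c:9]1C`: N3-C9 and N1-C6 form. Path 2 is drawn as `C=C[N:3]=[N+:2]=[N-:1].C[C:9]#[C:6]c1cccnc1>>C=C[n:3]1[n:2][n:1][c:9](C)[c:6]1-c1cccnc1`: N3-C6 and N1-C9 form. Each product has a ring of five atoms, running through N3, N2 and N1 and then the two alkyne carbons. In the product of path 1, the methyl group on C9 stands next to N3 and its vinyl group, and the pyridine ring on C6 stands next to N1. In the product of path 2, those places swap: the pyridine ring stands next to N3, and the methyl group stands next to N1.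

What should one expect from the structures alone? The forecaster mistook N1 for the more nucleophilic end, which in an azide is the substituted nitrogen, N3. It reasoned, also mistakenly, that C6 would be the more electrophilic carbon because the pyridine ring should draw density from it; an acceptor ring makes the far carbon, C9, the more electrophilic one. The forecaster thought that path 1 would pair N1 with C6 and bring N3 to the small methyl carbon. The forecaster thought that path 2 would bring N3 in over the pyridine ring and send N1 to what it took for the less electrophilic carbon. The forecaster expected that path 1 would have the lower barrier.

Unless something else is named, an energy here is an electronic energy at ωB97M-V/def2-TZVP on geometries from B3LYP-D3(BJ)/def2-SVP in the gas phase, and a barrier is counted from the separated molecules. On the two barriers, the blind forecast that path 1 would have the lower barrier does not hold: the barrier in electronic energy above the separated molecules at ωB97M-V/def2-TZVP//B3LYP-D3(BJ)/def2-SVP in the gas phase on path 1, 21.9 kcal/mol, and that on path 2, 21.2 kcal/mol, are about the same. Put these two heights next to each other, and the barrier in electronic energy above the separated molecules at ωB97M-V/def2-TZVP//B3LYP-D3(BJ)/def2-SVP in the gas phase of path 2 and that of path 1 lie 0.7 kcal/mol apart, which counts as about the same. For a verdict on the pair, path 2 and path 1 lie too close to name a winner.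

Now let us look inside the transition states. On path 1 the reacting atoms form a ring of five atoms there. The bond orders are of Wiberg's kind, in the IAO basis and the charges are IAO charges, at B3LYP-D3(BJ)/def2-SVP. As for the position along the path, the transition state is early in both paths. Path 1 shows a synchronicity of 0.94 at the transition state of path 1, and path 2 shows a synchronicity of 0.89 at the transition state of path 2. Taking the new bonds pair by pair, N1-C6 and N3-C9 are about equally far along at the transition state of path 1. Likewise, at the transition state of path 2, N1-C9 and N3-C6 are about equally far along. The two paths are about the same in the mean share of their change in bond order that the two forming bonds have made, the charge on N3 and the charge on N1, all at the transition state.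

Where can we still look for a difference? The two alkyne carbons are the place to go. Path 1 carries 0.02 e on C9 at the transition state of path 1 and -0.08 e on C6. Path 2 carries -0.03 e on C6 at the transition state of path 2 and -0.02 e on C9.

Each path ends at its own product, `C=Cn1nnc(-c2cccnc2)c1C` on path 1 and `C=Cn1nnc(C)c1-c1cccnc1` on path 2, and the reaction energy in electronic energy between the separate, relaxed molecules of the two sides at ωB97M-V/def2-TZVP//B3LYP-D3(BJ)/def2-SVP in the gas phase on path 2, -69.3 kcal/mol, is higher than that on path 1, -70.6 kcal/mol.

Lastly, set the first pair of barriers beside this one: the barrier in electronic energy above the separated molecules at B3LYP-D3(BJ)/def2-SVP in the gas phase on path 1, 15.7 kcal/mol, and that on path 2, 15.0 kcal/mol, are about the same.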